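Notes to self on the boat path of this rearrangement. The reactant is `CO[C:6]([O:8][C@@H:9](C(C)(C)C)[CH:5]=[CH2:4])=[CH2:1]` and the product is `CO[C:6](=[O:8])[CH2:1][CH2:4]/[CH:5]=[CH:9]/C(C)(C)C`. Start with what sits where. C6 carries a methoxy group, the terminal methylene C1 through a double bond, and the ether oxygen O8. O8 is bonded to C9, and C9 bears a tert-butyl group and the vinyl unit made of C5 and the terminal methylene C4. In the product C6 belongs to a methyl ester, and the tert-butyl group sits on an alkene carbon.

Bond bookkeeping from the drawings: C1-C4 forms. O8-C9 breaks. C6-O8 rises to a double bond, and so does C9-C5. C1-C6 drops to a single bond, and so does C5-C4. The reacting atoms C1, C6, O8, C9, C5 and C4 form a ring of six atoms at the transition state, and the shape treated here is the boat.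

What would one say from the structures alone? The forecaster reasoned that a shift of this kind would run through a single transition state. It reasoned that the methoxy group on C6 would support positive character growing there as the bond to oxygen loosens, and that the tert-butyl group would steady C9 during the cleavage. The forecaster concluded that the breaking bond should therefore change before the forming one. The forecaster thought the boat would cost extra over a chair, and it guessed its barrier with that in mind. The forecaster assumed that the bond changes would be balanced, so the transition state should sit midway along the path.

Two conventions before any number. On energies, what follows is electronic energy at B3LYP-D3(BJ)/def2-SVP in the gas phase wherever nothing else is named, with each barrier counted from the minimum at the reactant end of the path. On bonds, bond orders are Wiberg bond orders in the IAO basis.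

Now walk the path from the reactant end, watching the distance between the two methylene carbons and the bond from oxygen to C9. Near the start, at 2% of the stretch of the path in which the bonds change the electronic energy at B3LYP-D3(BJ)/def2-SVP in the gas phase is 10.6 kcal/mol above the minimum at the reactant end of the path, with C1-C4 at 2.90 Å (bond order 0.03), O8-C9 at 1.50 Å (0.84).

How high is the top? The saddle point stands for a barrier in electronic energy above the minimum at the reactant end of the path at B3LYP-D3(BJ)/def2-SVP in the gas phase that comes to 20.5 kcal/mol. A single-point energy on the same geometry yields a barrier in electronic energy above the minimum at the reactant end of the path at ωB97M-V/def2-TZVP//B3LYP-D3(BJ)/def2-SVP in the gas phase that comes to 26.3 kcal/mol. For the height, the blind forecast of 30.0 kcal/mol for the barrier in electronic energy above the minimum at the reactant end of the path at B3LYP-D3(BJ)/def2-SVP in the gas phase lies 9.5 kcal/mol over the calculated value.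

Where on the path is that top? The transition state lies at 36% of the stretch of the path in which the bonds change. The blind forecast that the transition state would be central does not hold: judged by how far the bond changes have come, the transition state is early.

Next thing to look at is the same pair of bonds beyond the saddle point, on the product side. There, at 50% of the stretch of the path in which the bonds change the electronic energy at B3LYP-D3(BJ)/def2-SVP in the gas phase is 18.5 kcal/mol above the minimum at the reactant end of the path, with C1-C4 at 2.42 Å (bond order 0.39), O8-C9 at 2.06 Å (0.26).

Which of the two bonds moves when? For the breaking bond, O8-C9 reaches half of its change at 35% of the stretch of the path in which the bonds change, and for the forming one, C1-C4 reaches half of its change at 58% of that stretch. Now the sequence: the blind forecast that O8-C9 would change before C1-C4 along the path holds: along the path C1-C4 lags behind O8-C9.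

That leaves the number of stages. The forecast that the path would run in one stage holds: the path runs in one stage.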